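`Cc1ccc(S(=O)(=O)N2C(=O)CC[C@H]2[C:4](CCl)=[O:3])cc1.[FeH2:5]<-1<-2(<-[C-]#[O+])<-[P:7](CC[NH:1]1CC[P]2(C)C)(C)C`

The organic partner is a chloromethyl ketone, and the whole of its reactive part lies at the carbonyl group: C4 carries O3 and a chloromethyl group, and it is bonded to a ring carbon of a five-membered lactam. That ring carbon is next to the lactam nitrogen, which bears a sulfonyl group with a methylphenyl ring. It meets an iron complex in which Fe5 carries both H5a and H5b, and N1 carries H1: `Cc1ccc(S(=O)(=O)N2C(=O)CC[C@H]2[C:4](CCl)=[O:3])cc1.[FeH2:5]<-1<-2(<-[C-]#[O+])<-[P:7](CC[NH:1]1CC[P]2(C)C)(C)C>>Cc1ccc(S(=O)(=O)N2C(=O)CC[C@H]2[C@H:4](CCl)[O-:3])cc1.[FeH+:5]<-1<-2(<-[C-]#[O+])<-[P:7](C)(C)CC[NH:1]1CC[P]2(C)C`. The origin of both energies and geometries is OrbMol v2, which is a neural network potential. The ligands of Fe5 at the start include carbon monoxide and an amine pincer with two dimethylphosphino arms. The nitrogen N1 is itself bonded to Fe5, and carbon chains join it to the phosphorus atoms, among them P7. The step is a hydride transfer from iron to a carbonyl carbon, which gives an ion pair. As the drawing has it, C4-H5b forms while Fe5-H5b breaks. In the end structure C4 is a stereocentre carrying the former H5b, O3 bears a negative charge and Fe5 a positive one, while the lactam ring, the sulfonyl group and the chloromethyl group are drawn as before.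

The drawing leaves several matters open. What is the arrangement in the first minimum? The two drawn molecules form a single complex at the start. Which spin state applies along the path? The complex was taken as a singlet throughout. What holds H5b in the second minimum? Though it is not drawn, at the end H5b is still held by Fe5 as well. What becomes of H1? H1 stays on N1, and at the end it holds O3 in an ion pair, and its own move was not followed.

Bond lengths at the start and the end are left out, as too few were checked. How far has H5b travelled between its two partners? C4-H5b is 1.69 Å at the transition state, and Fe5-H5b is 1.62 Å at the transition state. Has H1 begun to reach the carbonyl oxygen? O3···H1 measures 2.01 Å at the saddle point, and at the saddle point N1-H1 reads 1.02 Å. What do the other atoms look like at this point? O3-C4 is 1.24 Å in the transition state, and Fe5-H5a is 1.55 Å at the saddle. Fe5-P7 is 2.19 Å in the transition state, and Fe5-N1 is 2.07 Å at the saddle point.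

What does the step cost, and where does it end? OrbMol v2 was fitted to ωB97M-V/def2-TZVPD, and a small network trained at this level on like steps corrected its electronic energies. Electronic energies include no zero-point energy, while a hydrogen moves in this step. Gas-phase electronic energy is meant, counted from the starting minimum. The forward step carries an activation barrier of 2.7 kcal/mol. Just one starting conformer and arrangement of the partners was followed. The profile also holds a barrier that comes to 9.1 kcal/mol for the way back, and the step ends 6.4 kcal/mol below its start. How much weight can the forward figure carry? In one direction, forward or back, the barrier lies near the error of the method. The case stands here as a single step of its cycle. The earlier and later steps of the cycle were not calculated.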